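`C/[N:2]=[C:7](\C)[CH-:3][N+:4]#[C:1]C(F)F`

Look at four bonds, C1-N2, C3-C7, C1-N4 and C7-N2, in `C/[N:2]=[C:7](\C)[CH-:3][N+:4]#[C:1]C(F)F>>C[n:2]1[c:7](C)[cH:3][n:4][c:1]1C(F)F`: which of them has to be made, and which has to be broken? As drawn, from left to right, this step is a ring closure of a C-imidoyl nitrile ylide to an imidazole. Start with the reactant, and read it along its chain from one end to the other. You meet a methyl group on N2, and N2 is drawn with a double bond to C7. C7 carries another methyl group and a single bond to C3. C3 bears one hydrogen and the formal negative charge. Next along the chain stands N4, with the formal positive charge, and N4 is drawn with a triple bond to C1. C1 ends the chain and carries the difluoromethyl group. What do you have at the two ends, then? You have N2 at one end and C1 at the other, five atoms in a row with C7, C3 and N4 between them. Which bond is new? C1-N2 forms, and it is the one bond made in this step. And which bond is broken? You will find none lost outright, and three bonds change their order instead. C7-N2 drops to a single bond. C3-C7 rises to a double bond. C1-N4, a triple bond in the reactant, drops to a double bond in an alternating drawing of the ring. The product holds a five-membered ring and no formal charges. What does each atom bear now? N2 keeps its methyl group, C7 its methyl group, C3 its hydrogen and C1 the difluoromethyl group, while N4 carries nothing beyond its two ring bonds. Barriers from the reactant at its lowest located minimum, in electronic energy, in the gas phase, on geometries optimised at B3LYP-D3(BJ)/def2-SVP. From B3LYP-D3(BJ)/def2-SVP to ωB97M-V/def2-TZVP this step's barrier goes from 2.4 kcal/mol to 2.3 kcal/mol: by -0.1 kcal/mol. Eight of ten of the 43 steps of its class computed alike show a move between -0.9 kcal/mol and +1.0 kcal/mol, with a median of -0.5 kcal/mol: this step lies inside that span. A small median move, -0.5 kcal/mol: what counts on a next step of this class computed alike is the allowance, 1.5 kcal/mol around the barrier at B3LYP-D3(BJ)/def2-SVP with the median added: it held in eight of ten or more of these steps. For this step the sum is 1.9 kcal/mol and the barrier at ωB97M-V/def2-TZVP 2.3 kcal/mol: 0.4 kcal/mol apart, within the allowance; with nothing added the two barriers lie 0.1 kcal/mol apart; this step is one of the 43 steps counted.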